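What can be known here from the drawing alone? The forecaster saw the structures and the bonds that change, and it saw no energy and no distance of the calculation. The reaction as drawn is `o1c(N)nc2cccc(C[N:1](CCN(C)C)C)c12.[CH3:2][Cl:9]>>c1c2c(c(cc1)C[N+:1]([CH3:2])(CCN(C)C)C)oc(n2)N.[Cl-:9]`. As drawn, the step is a halide displacement at carbon by a tertiary amine. N1 bears a methyl group, a methylene group joined to the bicyclic ring system, and the ethyl chain with the dimethylamino group. N1-C2 forms and C2-Cl9 breaks. In the product N1 carries four carbons and a positive charge, and the chlorine stands apart as chloride. Three things have to be known: the height of the barrier and the two lengths at the saddle point.

The forecaster reasoned that a neutral pair would become a pair of separated charges. It argued that only the attraction between the ions and the polarisability of the substrate would stabilise that separation. That should make the barrier a real cost. The forecaster thought that the three carbon groups on N1 would make it more basic and polarisable than a simple amine, which should lessen the cost. It also expected the large molecule to spread the developing positive charge. Against this, the forecaster judged that the groups on N1 would press on the five-coordinate carbon. It thought that the ring system would draw electrons mildly from the benzylic group. As to the lengths, the forecaster reasoned that C2-Cl9 should be strongly stretched at the saddle point because chloride would have to be largely formed before the charge separation paid back. N1-C2 should remain longer there than the finished bond, and the forecaster assumed that the press of the groups on N1 would add slightly to that length.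

The origin of both energies and geometries is OrbMol v2, a neural network potential. Values are gas-phase electronic energy, measured from the two partners' complex, where nothing else is named.

How high is the barrier, then? The calculation arrives at a barrier of 27.5 kcal/mol. The blind guess of 24.0 kcal/mol for the barrier turned out 3.5 kcal/mol too low. The path began from one starting conformer.

What does the arrangement around C2 look like? The optimised structure has an angle N1-C2-Cl9 of 178° at the saddle point.

How far have the two bonds changed there? Wiberg bond orders and charges come from GFN2-xTB. The computed values are a bond order of 0.40 for N1-C2 at the transition state and a bond order of 0.50 for C2-Cl9.

That leaves the distances. For the bond that forms, the product side supplies an N1-C2 distance of 1.51 Å at the product end. The saddle point has an N1-C2 length of 1.98 Å at the transition state. The forecast of 1.98 Å for N1-C2 turned out right to the printed digit.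

For the bond that breaks, the reactant side supplies a C2-Cl9 distance of 1.80 Å at the path's reactant end. The saddle point has C2-Cl9 of length 2.33 Å in the transition structure. The guess of 2.42 Å for C2-Cl9 was 0.09 Å too long. The potential approximates ωB97M-V in def2-TZVPD.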